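Let us put the two structures on the board, `C[C:5]1(C)[C:1](O)=[N:3][C:6]1(C)N` on the left and `C[C:5](C)=[C:1](O)/[N:3]=[C:6](/C)N` on the right, and begin where the forecaster began. The forecaster thought at once of a thermal opening of a four-membered ring that contains nitrogen. It pictured the electrons of the stretching bond flowing into the neighbouring double bond, and it pictured the two ends of that bond turning in the same sense.

What we can read off the drawings ourselves is this. The ring has four members: C5, C1, N3 and C6. C5 carries two methyl groups, C1 a hydroxy group, and C6 a methyl and an amino group. C6-C5 breaks. C1-C5 rises to a double bond. C1-N3 drops to a single bond. C6-N3 rises to a double bond. The product is one open chain.

Now the forecaster's way to a barrier. The forecaster reasoned that the substituents on the two ends of the breaking bond press on each other, so that opening should bring relief. It reasoned that the amino group on C6 would steady positive character developing at that carbon, and that it would help N3 take up its new double bond. The forecaster thought that the hydroxy group on C1 would feed into the developing carbon-carbon double bond. The forecaster concluded that the barrier should lie somewhat below that of a plain carbocyclic four-membered ring opening. For the geometry, the forecaster argued that an opening which releases energy should show a stretched breaking bond in a ring only partly flattened, and it judged that such a transition state would be central.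

Then we turn to the saddle point. A word on the quantities we are about to use: the charges are IAO charges and the bond orders are of Wiberg's kind, in the IAO basis, at B3LYP-D3(BJ)/def2-SVP on the data set's geometries. The calculation gives C6-C5 at 2.25 Å at the transition state, with a C6-C5 bond order of 0.42. On how much of its change this bond has made: C6-C5 has made 55% of its change in bond order. For the other three ring bonds the calculation gives a C1-C5 bond order of 1.22, a C1-N3 bond order of 1.48 and a C6-N3 bond order of 1.21. On the two carbons of the breaking bond the calculation puts -0.09 e on C5 and 0.29 e on C6.

How high does this saddle point stand? Here we need a convention: energies are given in electronic energy at B3LYP-D3/TZVP in the gas phase, unless something else is named, and a barrier is counted from the reactant as the data set optimised it on its own. The saddle point and the energies, at B3LYP-D3/TZVP, come from the RGD1 data set, which assigned the saddle point to this reaction with a trained classifier and reports no path followed from it at a DFT level; ours, on the data set's geometries, are the bond orders and charges, at B3LYP-D3(BJ)/def2-SVP. The data set lists this step in the opposite direction: the side told here as the reactant is the one that it lists as the product, and the barrier told here is counted from the data set's own energies of the saddle point and of that side.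

For the opening the calculation gives a 38.1 kcal/mol barrier in electronic energy at B3LYP-D3/TZVP in the gas phase (above the reactant as the data set optimised it on its own). For the balance of the two sides we get a reaction energy in electronic energy at B3LYP-D3/TZVP in the gas phase (between the molecules of the two sides, each as the data set optimised it on its own) that comes to -11.9 kcal/mol. For the way back, closing the chain to the ring, the calculation gives a 50.0 kcal/mol reverse barrier in electronic energy at B3LYP-D3/TZVP in the gas phase (above the product as the data set optimised it on its own).

We go through the items one by one. On the height: the blind forecast of 26.0 kcal/mol for the barrier in electronic energy at B3LYP-D3/TZVP in the gas phase (above the reactant as the data set optimised it on its own) came out 12.1 kcal/mol too low. On the length of the breaking bond: the blind forecast of 2.10 Å for C6-C5 at the transition state came out 0.15 Å too short, which counts as a hit. On the character of the saddle point: the blind forecast that the transition state would be central holds: the saddle point is central.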